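The groups at the reacting atoms stand in the drawing: `O=[C:6]=[CH2:1].FC(F)[C:9]#[CH:4]>>O=[C:6]1[CH2:1][CH:4]=[C:9]1C(F)F`. The step drawn here, read from left to right, is a [2+2] cycloaddition of a ketene with an alkyne to a cyclobutenone. In the ketene `O=[C:6]=[CH2:1]`, C6 bears the carbonyl oxygen and a double bond to C1, the methylene end, which carries two hydrogens. In the alkyne `FC(F)[C:9]#[CH:4]`, a triple bond joins C4, which carries one hydrogen, to C9, which bears the difluoromethyl group. The new bond C1-C4 forms between the methylene end and the hydrogen-bearing alkyne carbon, and the new bond C6-C9 forms between the carbonyl carbon and the substituted alkyne carbon. C1-C6 drops to a single bond. C9-C4 is a triple bond in the alkyne and a double bond in `O=[C:6]1[CH2:1][CH:4]=[C:9]1C(F)F`. That product has a four-membered ring in the sequence C6, C1, C4, C9, with the difluoromethyl group on C9. A solvent model enters by single points alone, on the geometries optimised in the gas phase; one level serves throughout, B3LYP-D3(BJ)/def2-SVP, and the energies are electronic; the zero of every barrier is the separated molecules. This step's barrier is 24.3 kcal/mol in the gas phase and 24.0 kcal/mol in a conductor-like polarizable continuum model of toluene, a shift of -0.3 kcal/mol with the change of medium. Taking the 102 counted steps of the class together, the same change of medium shifts the barrier by -0.9 kcal/mol in the median, and by -1.5 kcal/mol to -0.2 kcal/mol in eight of ten; this step, itself counted, lies within that span. Turning to a further step of this class, the barrier in the conductor-like model of toluene is estimated as the one in the gas phase less 0.9 kcal/mol, plus or minus 0.7 kcal/mol, the farthest that the span runs from its median; no error of a continuum model is in that margin, only the spread of the shift; more than half of the median shift is margin here (0.7 kcal/mol of 0.9 kcal/mol): the direction carries to a further step, the size much less so. This step's barrier by the rule is 24.3 kcal/mol less 0.9 kcal/mol, which is 23.4 kcal/mol, and the calculation in the conductor-like model of toluene has 24.0 kcal/mol, and that leaves 0.6 kcal/mol, inside the margin; had nothing been taken off, only 0.3 kcal/mol would lie between the two: this step is served better without the rule.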